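Here is today's step, class: `CC[C:1]1=[C:2](OC)[CH2:4][S:7](=O)(=O)[CH2:6]1>>CC[C:1]([C:2](OC)=[CH2:4])=[CH2:6].O=[S:7]=O`. Read the left-hand side with me. What sits on the two alkene carbons? C2 carries the methoxy group and C1 carries the ethyl group, and these two atoms share the ring double bond. What sits next to them? C4 is bonded to C2, C6 is bonded to C1, and both are methylene carbons. Mark those two with your pencil. Each of them is bonded to S7, and S7 carries two oxygens. Count round the ring and you get five atoms.

Now the right-hand side. You see an open chain with the methoxy group and the ethyl group still in place, and S7 stands apart as a small molecule of its own with its two oxygens. The two carbons you marked are now the two ends of the diene. Which bonds must change? C4-S7 and C6-S7 break. C4-C2 rises to a double bond, C1-C6 rises to a double bond, and C2-C1 drops to a single bond. The step drawn here, read from left to right, is a cheletropic loss of sulfur dioxide from a 3-sulfolene to a diene.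

What would you forecast from these structures alone? Follow the reasoning of a forecaster who had no numbers to look at.

The forecaster reasoned that no intermediate would form. It concluded that the path would run in one stage through a single transition state.

What about the two breaking bonds? The forecaster argued that they would differ because of the different substituents on the ring. It pictured the departing sulfur taking electron density with it as a carbon-sulfur bond stretched. The carbon left behind would then take on cationic character spread across the old double bond. If C6-S7 lengthened first, that positive character should be relayed through C1 onto C2. The oxygen of the methoxy group would stabilise it strongly there. If C4-S7 lengthened first, the charge would land on C1 instead. The ethyl group on C1 would give only weak help. The forecaster concluded that C6-S7 would change before C4-S7.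

And the place of the transition state on the path? The forecaster reasoned that the gain of conjugation would not quite pay for two broken sigma bonds. It concluded that the transition state should be central.

Last, the height. The forecaster thought that a strong carbon-sulfur bond would be largely broken at the transition state. It expected the groups on the ring alkene to lower the barrier only somewhat. Then the forecaster guessed a figure for that barrier.

Now open the calculation. Barriers are counted from the minimum at the reactant end of the path; unless something else is named they are given in electronic energy, in the gas phase, at B3LYP-D3(BJ)/def2-SVP. By bond order is meant the Wiberg bond order in the IAO basis.

Which atoms should you watch along the path? Watch S7 and the two carbons bonded to it. At 26% of the stretch of the path in which the bonds change the electronic energy at B3LYP-D3(BJ)/def2-SVP in the gas phase is 11.4 kcal/mol above the minimum at the reactant end of the path, with C4-S7 at 1.93 Å (bond order 0.66), C6-S7 at 2.08 Å (0.57).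

Where does the transition state lie? The transition state comes at 50% of the stretch of the path in which the bonds change. The blind forecast that the transition state would be central holds: judged by how far the bond changes have come, the transition state is central.

How high does it stand? The climb comes out as a barrier in electronic energy above the minimum at the reactant end of the path at B3LYP-D3(BJ)/def2-SVP in the gas phase that comes to 16.6 kcal/mol. Beside it stands a barrier in electronic energy above the minimum at the reactant end of the path at ωB97M-V/def2-TZVP//B3LYP-D3(BJ)/def2-SVP in the gas phase that comes to 30.9 kcal/mol. The blind forecast of 31.0 kcal/mol for the barrier in electronic energy above the minimum at the reactant end of the path at B3LYP-D3(BJ)/def2-SVP in the gas phase was 14.4 kcal/mol too high.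

And how many stages does the path have? The blind forecast that the path would run in one stage holds: the path runs in one stage.

Do the two bonds to S7 change together or one after the other? C6-S7 reaches half of its change at 45% of the stretch of the path in which the bonds change, and C4-S7 reaches half of its change at 58% of that stretch. The blind forecast that C6-S7 would change before C4-S7 along the path has the numbers leaning in its favour: they put C6-S7 ahead, though not by enough on every measure for a firm call.

Now go on past the transition state and look at S7 once more. At 77% of the stretch of the path in which the bonds change the electronic energy at B3LYP-D3(BJ)/def2-SVP in the gas phase is 11.0 kcal/mol above the minimum at the reactant end of the path, with C4-S7 at 2.36 Å (bond order 0.25), C6-S7 at 2.66 Å (0.11). At 77% of that stretch the path is not yet at its end: the energy there lies 16.1 kcal/mol above the minimum at the product end of the path. The step has a reaction energy of -5.1 kcal/mol in electronic energy between the minima at the two ends of the path at B3LYP-D3(BJ)/def2-SVP in the gas phase. This step's reaction energy is better taken from ωB97M-V/def2-TZVP, which on the same geometries gives +9.9 kcal/mol. In electronic energy the step is therefore uphill, not downhill.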